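A: Which bond does this aryl radical make with its own allyl group, and what does that cost?

B: Take the drawing: `c1(C2/C(=N\O)C[C@H](C=2c2ccc(c(OC[CH:1]=[CH2:8])[c:9]2)OC)O)cc(OC)c(OC)c(OC)c1>>c1(cc(OC)c(c(c1)OC)OC)C1=C([C@@H](C/C1=N/O)O)c1ccc(OC)c2[c:9]1[C@H:1](CO2)[CH2:8]`

C9 is the ring carbon with the open valence. One neighbour of C9 bears the allyloxy group, and the other neighbour bears the five-membered carbon ring with its hydroxyl and oxime groups. The allyl group hangs from oxygen through a methylene, then comes C1 with one hydrogen, then the terminal C8 with two, and C1 and C8 share a double bond. In the product, C1-C9 is the new bond, and no bond breaks. C8-C1 falls to a single bond, and the open valence stands on C8.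

In kind, the step is an attack of an aryl radical on an allyl group that makes a five-membered ring.

How far apart are C1 and C9 in the transition state, and how does the double bond look there? For the new bond, the calculation places C1-C9 at 2.37 Å in the transition structure, with C1-C9 of length 1.52 Å at the product end. The double bond between C8 and C1 appears in the optimised structures as C8-C1 at 1.32 Å at the path's reactant end, C8-C1 at 1.34 Å at the saddle and C8-C1 at 1.48 Å at the product end.

How high is the barrier, and where does the step finish? Energies and geometries rest on OrbMol v2 (a neural network potential). For the energies, gas-phase free energy (298 K and 1 atm, low modes treated after Grimme) is meant, counted from the minimum at the start of the path. This step has a barrier that comes to 1.9 kcal/mol. The closure comes with a reaction energy of -33.9 kcal/mol between the two end minima. The path started from one initial conformer. The potential was built to copy ωB97M-V/def2-TZVPD.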